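The bonds to be made and broken can be read from the step as drawn, `C=N[C:6](=O)[CH2:7][CH2:9]C>>C[CH:9]=[CH2:7].C=N[CH:6]=O`. One bond forms, C6-H9, and two break, C9-H9 and C7-C6. C7-C9, a single bond in the reactant as drawn, rises to a double bond. All of these bonds lie along one chain of `C=N[C:6](=O)[CH2:7][CH2:9]C`: C6 carries the carbonyl oxygen and the nitrogen, C7 is the methylene group next to it, and C9 is the next carbon along, bearing the methyl group and the hydrogen H9. H9 changes its carbon: it is bonded to C9 in the reactant and to C6 in `C=N[CH:6]=O`. The chain comes apart between C6 and C7. C7 and C9 end up joined by a double bond in `[CH2:7]=[CH:9]C`, with the methyl group on C9, and C6 keeps its oxygen and nitrogen. One molecule thus gives two.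

At the saddle point the reacting atoms C6, H9, C9 and C7 form a ring of four atoms. The saddle point and the minima on both sides were optimised at B3LYP-D3(BJ)/def2-SVP, and three further levels are single points on those geometries. How high does the saddle point stand above the reactant end of the path? By how much does that number differ from level to level, and in which direction? And what is the energy of the reaction itself? The level is B3LYP-D3(BJ)/def2-SVP in the gas phase and the energies are given in electronic energy, unless something else is named; a barrier is counted from the minimum at the reactant end of the path.

The shifts come first. In electronic energy in the gas phase, the change from B3LYP-D3(BJ)/def2-SVP to B3LYP/def2-SVP//B3LYP-D3(BJ)/def2-SVP moves the barrier, counted from the minimum at the reactant end of the path, by 0.3 kcal/mol, which counts as about the same. Two further shifts remain. In electronic energy in the gas phase, the change from B3LYP-D3(BJ)/def2-SVP to M06-2X/def2-TZVP//B3LYP-D3(BJ)/def2-SVP raises the barrier, counted from the minimum at the reactant end of the path, by 1.6 kcal/mol. One shift is left. In electronic energy in the gas phase, the change from B3LYP-D3(BJ)/def2-SVP to ωB97M-V/def2-TZVP//B3LYP-D3(BJ)/def2-SVP raises the barrier, counted from the minimum at the reactant end of the path, by 1.9 kcal/mol.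

Now the barriers themselves, in the same order of levels, headed by the geometry's own. The barrier in electronic energy above the minimum at the reactant end of the path in the gas phase, always with the saddle point and the minima on both sides as optimised at B3LYP-D3(BJ)/def2-SVP, comes to 87.7 kcal/mol at B3LYP-D3(BJ)/def2-SVP, 88.1 kcal/mol at B3LYP/def2-SVP, 89.3 kcal/mol at M06-2X/def2-TZVP and 89.6 kcal/mol at ωB97M-V/def2-TZVP.

The last question concerns the two ends of the path. The calculation finds a reaction energy in electronic energy between the minima at the two ends of the path at B3LYP-D3(BJ)/def2-SVP in the gas phase that comes to 31.0 kcal/mol. Next comes a reaction energy in electronic energy between the minima at the two ends of the path at B3LYP/def2-SVP//B3LYP-D3(BJ)/def2-SVP in the gas phase that comes to 29.7 kcal/mol. Then stands a reaction energy in electronic energy between the minima at the two ends of the path at M06-2X/def2-TZVP//B3LYP-D3(BJ)/def2-SVP in the gas phase that comes to 30.0 kcal/mol. The remaining single point yields a reaction energy in electronic energy between the minima at the two ends of the path at ωB97M-V/def2-TZVP//B3LYP-D3(BJ)/def2-SVP in the gas phase that comes to 30.5 kcal/mol.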